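`C[C:6]1=[C:1](Cl)[CH2:5][O:7][S@:8](=O)[CH2:3]1`

Chlorine sits on C1 and a methyl group on C6, and these two carbons share the ring double bond in `C[C:6]1=[C:1](Cl)[CH2:5][O:7][S@:8](=O)[CH2:3]1>>C[C:6]([C:1](Cl)=[CH2:5])=[CH2:3].O=[S:8]=[O:7]`. C5 is a methylene between C1 and O7, C3 is a methylene between C6 and S8, and S8 also carries a second oxygen. The ring as drawn has six atoms. Reading from left to right, C3-S8 and C5-O7 break. C6-C1 drops to a single bond, C3-C6 and C1-C5 rise to double bonds, and O7-S8 gains double-bond character. As drawn, from left to right, this step is a retro-hetero-Diels-Alder loss of sulfur dioxide from a sultine to a diene. At the transition state, which is endo, the reacting atoms form a ring of six atoms.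

The forecaster reasoned that the carbon-oxygen ester link and the carbon-sulfur bond were both weak enough to stretch in concert at small cost. The forecaster thought the chlorine on C1 and the methyl on C6 would mainly shift the reaction energy. The forecaster expected the barrier to rest on those two weak bonds breaking together. Sulfur dioxide was thought to be a very stable small molecule. The diene should gain from its conjugation. The forecaster concluded that the step should be uphill in electronic energy.

Now for the climb itself. To put energies on it, here the level is ωB97M-V/def2-TZVP//B3LYP-D3(BJ)/def2-SVP in the gas phase, energies are told in electronic energy and a barrier is measured from the reactant at its lowest located minimum, save where something else is named. The calculation finds a 25.6 kcal/mol barrier at ωB97M-V/def2-TZVP//B3LYP-D3(BJ)/def2-SVP in the gas phase, in electronic energy, above the reactant at its lowest located minimum. The blind forecast of 26.0 kcal/mol for the barrier in electronic energy above the reactant at its lowest located minimum at ωB97M-V/def2-TZVP//B3LYP-D3(BJ)/def2-SVP in the gas phase was 0.4 kcal/mol too high, which counts as a hit.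

That same saddle point can be quoted in other kinds of energy. Zero-point energy is the next stop, at a 23.6 kcal/mol barrier at ωB97M-V/def2-TZVP//B3LYP-D3(BJ)/def2-SVP in the gas phase, in electronic energy with zero-point energy, above the reactant at its lowest located minimum. Enthalpy comes next, with a 23.7 kcal/mol barrier at ωB97M-V/def2-TZVP//B3LYP-D3(BJ)/def2-SVP in the gas phase, in enthalpy, above the reactant at its lowest located minimum. Free energy brings a 23.6 kcal/mol barrier at ωB97M-V/def2-TZVP//B3LYP-D3(BJ)/def2-SVP in the gas phase, in free energy (harmonic, 1 atm), above the reactant at its lowest located minimum. Treating the soft vibrations apart gives a 23.5 kcal/mol barrier at ωB97M-V/def2-TZVP//B3LYP-D3(BJ)/def2-SVP in the gas phase, in free energy (low modes after Grimme, 1 atm), above the reactant at its lowest located minimum. For dissolved species the standard state is the reference concentration at which a free energy is counted, and for gases it is a reference pressure. A change of standard state leaves a 23.6 kcal/mol barrier at ωB97M-V/def2-TZVP//B3LYP-D3(BJ)/def2-SVP in the gas phase, in free energy (harmonic, 1 M), above the reactant at its lowest located minimum. With the soft vibrations treated apart once more, this line of numbers ends at a 23.5 kcal/mol barrier at ωB97M-V/def2-TZVP//B3LYP-D3(BJ)/def2-SVP in the gas phase, in free energy (low modes after Grimme, 1 M), above the reactant at its lowest located minimum.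

Then there is the starting point of the count. This step starts from a single molecule, so the zero belongs to that molecule. Every barrier so far starts from its lowest minimum. Counted from the path's own starting minimum, the calculation has a 25.6 kcal/mol barrier at ωB97M-V/def2-TZVP//B3LYP-D3(BJ)/def2-SVP in the gas phase, in electronic energy, above the minimum at the reactant end of the path.

That leaves where the step leads. The path shows a reaction energy of 9.7 kcal/mol at B3LYP-D3(BJ)/def2-SVP in the gas phase, in electronic energy, between the minima at the two ends of the path. The step has a reaction energy of 6.9 kcal/mol at ωB97M-V/def2-TZVP//B3LYP-D3(BJ)/def2-SVP in the gas phase, in electronic energy, between the minima at the two ends of the path. The two sides show a reaction energy of 9.9 kcal/mol at ωB97M-V/def2-TZVP//B3LYP-D3(BJ)/def2-SVP in the gas phase, in electronic energy, between the separate, relaxed molecules of the two sides. The blind forecast of 6.0 kcal/mol for the reaction energy in electronic energy between the separate, relaxed molecules of the two sides at ωB97M-V/def2-TZVP//B3LYP-D3(BJ)/def2-SVP in the gas phase was 3.9 kcal/mol too low.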